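Look at the groups in `CO[C@H:1]([CH:7]=[CH2:9])[CH2:5][C:2](c1ccccc1)=[CH2:6]>>CO/[CH:1]=[CH:7]/[CH2:9][CH2:6][C:2](c1ccccc1)=[CH2:5]`. C1 carries the methoxy group, a hydrogen and the vinyl group made up of C7 and C9. C5 is a plain methylene that links C1 to C2. C2 carries the phenyl group and a double bond to the methylene end C6. Six carbons thus run in a chain, C9, C7, C1, C5, C2, C6, and its two ends can reach each other. Across the arrow, C9-C6 forms and C1-C5 breaks. C7-C1 and C5-C2 each rise to a double bond, while C9-C7 and C2-C6 each drop to a single bond. The methoxy group ends up on a new double bond, and the phenyl group stays on a double bond at C2. At the transition state the reacting atoms form a ring of six atoms, in a chair.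

The step drawn here, read from left to right, is a Cope rearrangement.

The forecaster reasoned that the phenyl group on C2 should lower the barrier by spreading the partly broken double bond. It argued that the oxygen lone pair on the methoxy group should weaken C1-C5 and ease the shift further. The forecaster concluded that the barrier would land below that of the bare diene. On the energy of the whole step, the forecaster reasoned that trading a terminal double bond for an internal one conjugated with oxygen should release energy. It expected the phenyl conjugation to stay on both sides, so the step should be moderately downhill.

How high is the climb? What follows is electronic energy at ωB97M-V/def2-TZVP on geometries from B3LYP-D3(BJ)/def2-SVP in the gas phase wherever nothing else is named, with each barrier counted from the reactant at its lowest located minimum. For this chair saddle point the calculation finds a barrier of 37.6 kcal/mol in electronic energy above the reactant at its lowest located minimum at ωB97M-V/def2-TZVP//B3LYP-D3(BJ)/def2-SVP in the gas phase. The blind forecast of 27.5 kcal/mol for the barrier in electronic energy above the reactant at its lowest located minimum at ωB97M-V/def2-TZVP//B3LYP-D3(BJ)/def2-SVP in the gas phase came out 10.1 kcal/mol too low.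

Zero-point motion comes in next, and the step then shows a barrier of 37.1 kcal/mol in electronic energy with zero-point energy above the reactant at its lowest located minimum at ωB97M-V/def2-TZVP//B3LYP-D3(BJ)/def2-SVP in the gas phase. Enthalpy is the next kind on the way, with a barrier of 36.4 kcal/mol in enthalpy above the reactant at its lowest located minimum at ωB97M-V/def2-TZVP//B3LYP-D3(BJ)/def2-SVP in the gas phase.

The figure a chemist uses to judge how fast a step runs is the full cost of activation, with heat and molecular motion counted in. Harmonic vibrations give a barrier of 38.8 kcal/mol in free energy (harmonic, 1 atm) above the reactant at its lowest located minimum at ωB97M-V/def2-TZVP//B3LYP-D3(BJ)/def2-SVP in the gas phase. Treating the low modes after Grimme gives a barrier of 38.1 kcal/mol in free energy (low modes after Grimme, 1 atm) above the reactant at its lowest located minimum at ωB97M-V/def2-TZVP//B3LYP-D3(BJ)/def2-SVP in the gas phase. The other standard state comes with a barrier of 38.8 kcal/mol in free energy (harmonic, 1 M) above the reactant at its lowest located minimum at ωB97M-V/def2-TZVP//B3LYP-D3(BJ)/def2-SVP in the gas phase. With the low modes treated after Grimme, that standard state has a barrier of 38.1 kcal/mol in free energy (low modes after Grimme, 1 M) above the reactant at its lowest located minimum at ωB97M-V/def2-TZVP//B3LYP-D3(BJ)/def2-SVP in the gas phase.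

Now the place where the step leads. The step has a reaction energy in electronic energy between the separate, relaxed molecules of the two sides at ωB97M-V/def2-TZVP//B3LYP-D3(BJ)/def2-SVP in the gas phase that comes to -3.1 kcal/mol. The blind forecast of -7.0 kcal/mol for the reaction energy in electronic energy between the separate, relaxed molecules of the two sides at ωB97M-V/def2-TZVP//B3LYP-D3(BJ)/def2-SVP in the gas phase came out 3.9 kcal/mol too low. The path has a reaction energy in electronic energy between the minima at the two ends of the path at ωB97M-V/def2-TZVP//B3LYP-D3(BJ)/def2-SVP in the gas phase that comes to -6.8 kcal/mol. The same path shows a reaction energy in electronic energy between the minima at the two ends of the path at B3LYP-D3(BJ)/def2-SVP in the gas phase that comes to -8.2 kcal/mol.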